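`C[C:6](C(F)(F)F)=[CH2:4].Fc1cc(F)cc([C:7](=[O:5])[O:8][OH:10])c1`

One change separates the two reactions: the group on C6. The trifluoromethyl member starts from `C=C(C)C(F)(F)F`, the methyl member from `C=C(C)C`, and each meets `O=C(OO)c1cc(F)cc(F)c1`. Drawn with labels, the trifluoromethyl reaction is `C[C:6](C(F)(F)F)=[CH2:4].Fc1cc(F)cc([C:7](=[O:5])[O:8][OH:10])c1>>C[C@:6]1(C(F)(F)F)[CH2:4][O:10]1.Fc1cc(F)cc([C:7]([OH:5])=[O:8])c1`. In both members, C4-O10, C6-O10 and H10-O5 form, while O10-H10 and O10-O8 break. C4 and C6 each end up bonded to O10, so a ring closes. The varied group sits directly on C6, an atom that gains a bond.

That leaves a few things to work out. What does the swap do to the barrier? How far has C6-O10 come at each transition state? And what do the bonds around the moving hydrogen do?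

Barrier comes up front. Unless the sentence names something else, read every energy as electronic energy at ωB97M-V/def2-TZVP on geometries from B3LYP-D3(BJ)/def2-SVP in the gas phase and every barrier as measured from the separated molecules. In the calculation, from the methyl member to the trifluoromethyl member the barrier in electronic energy above the separated molecules at ωB97M-V/def2-TZVP//B3LYP-D3(BJ)/def2-SVP in the gas phase goes up by 6.0 kcal/mol, from 18.8 kcal/mol to 24.8 kcal/mol.

Now the two transition states. Bond orders are Wiberg bond orders in the IAO basis, at B3LYP-D3(BJ)/def2-SVP. On the position along the path, the transition state is early in both members.

The varied group is attached to C6, so start with the new bond there. How far has C6-O10 come? The share of its change in bond order that C6-O10 has made at the transition state of the trifluoromethyl member, 33%, is larger than that at the transition state of the methyl member, 26%. How does C6-O10 stand beside C4-O10 in the trifluoromethyl member? C4-O10 and C6-O10 are about equally far along at the transition state of the trifluoromethyl member.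

Next, the bond that gives up the hydrogen. For O10-H10, O10-H10 has covered 13% of the way to its product bond order at the transition state of the trifluoromethyl member, and O10-H10 has covered 8% of the way to its product bond order at the transition state of the methyl member. Inside each member, O10-H10 can be set beside C6-O10: at the transition state of the methyl member, O10-H10 is less advanced than C6-O10, and at the transition state of the trifluoromethyl member, C6-O10 is further along than O10-H10.

What about the remaining bonds, and how evenly does everything change? The two members are about the same in the mean share of their change in bond order that the several forming and breaking bonds have made, the share of its change in bond order that C4-O10 has made, the share of its change in bond order that H10-O5 has made, the share of its change in bond order that O10-O8 has made and the synchronicity, all at the transition state.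

Where does the step end? The reaction energy in electronic energy between the separate, relaxed molecules of the two sides at ωB97M-V/def2-TZVP//B3LYP-D3(BJ)/def2-SVP in the gas phase for the methyl member, -52.4 kcal/mol, is lower than that for the trifluoromethyl member, -51.0 kcal/mol.

One last look at the barriers, now from the method that gave the geometries. There, the barrier in electronic energy above the separated molecules at B3LYP-D3(BJ)/def2-SVP in the gas phase for the methyl member, 8.6 kcal/mol, is lower than that for the trifluoromethyl member, 13.8 kcal/mol.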